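`[NH:8]=[CH2:9].C[N-:5][NH+:7]=[CH2:2]`

Let us take this case bond by bond. C9-N5 forms, N8-H7 forms, and N7-H7 breaks. That is the whole list of connections that appear or disappear, and you can read it straight off the drawings.

Look at the two partners. One is `[NH:8]=[CH2:9]`, a methylene carbon C9 doubly bonded to N8. The other is `C[N-:5][NH+:7]=[CH2:2]`. Here N5 carries a methyl group and a formal negative charge, and its neighbour N7 carries H7, a formal positive charge and a double bond to the methylene carbon C2. The product is `C[N:5]([CH2:9][NH2:8])[N:7]=[CH2:2]`. In it N5 is bonded to C9, and the former H7 sits on N8, which has become an amino group. C9-N8 drops to a single bond. Both formal charges are gone in the product.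

What is open, then? You have a hydrogen that leaves one nitrogen and arrives on another, and you have a new link between carbon and nitrogen. How is the handing over of H7 timed? Where on the path does the transition state lie? How high is it?

Two conventions come before any number. On the energies, energies are given in electronic energy at B3LYP-D3(BJ)/def2-SVP in the gas phase, unless something else is named, and a barrier is counted from the complex of the two partners. On the bonds, the bond orders are of Wiberg's kind, in the IAO basis.

Now walk along the path from the reactant end. Where is the top? In the calculation, the transition state comes at 37% of the stretch of the path in which the bonds change. How high is that top? The computed path has a barrier of 16.3 kcal/mol in electronic energy above the complex of the two partners at B3LYP-D3(BJ)/def2-SVP in the gas phase. A second energy on the same geometry gives a barrier of 17.6 kcal/mol in electronic energy above the complex of the two partners at ωB97M-V/def2-TZVP//B3LYP-D3(BJ)/def2-SVP in the gas phase.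

Go on past the top and stop in the middle of the stretch. What do you look at there? Look at H7 and ask which nitrogen holds it, and look at the gap between C9 and N5. You find that at 50% of the stretch of the path in which the bonds change the electronic energy at B3LYP-D3(BJ)/def2-SVP in the gas phase is 15.2 kcal/mol above the complex of the two partners, with C9-N5 at 2.13 Å (bond order 0.38), N8-H7 at 1.53 Å (0.28), N7-H7 at 1.16 Å (0.60).

Keep your eye on H7 as you go on. It has two nitrogen neighbours, N7 and N8, and the question from the start concerned just these two. What does the hydrogen do between them? As for the two bonds to H7, along the path N7-H7 and N8-H7 change together.

One stop is left, close to the product end. The things to check are the same three distances, and with them the energy. Is the former H7 now held by N8? Does C9 stand at bonding distance from N5? Where does the energy stand against the complex you started from? The optimised path says that at 98% of the stretch of the path in which the bonds change the electronic energy at B3LYP-D3(BJ)/def2-SVP in the gas phase is 27.0 kcal/mol below the complex of the two partners, with C9-N5 at 1.54 Å (bond order 0.90), N8-H7 at 1.03 Å (0.87), N7-H7 at 2.04 Å (0.04).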